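Start with me at the reactant end of the path, where every bond still stands as drawn. The step on the board is `C[N+:4](C)([CH2:1][CH3:2])[CH-:3]C1CCC1>>[CH2:2]=[CH2:1].C[N:4](C)[CH2:3]C1CCC1`. Read the left side with me. N4 carries two methyl groups, the ethyl group through C1, and C3, and it bears the formal positive charge. C3 bears the formal negative charge, and it also carries a four-membered carbon ring. H2 sits on C2, at the methyl end of the ethyl group. Now the right side. C2 and C1 leave as the alkene `C=C`, and N4 stays on C3 in the amine `CN(C)CC1CCC1`. As drawn, from left to right, this step is an alpha',beta elimination of a free ammonium ylide over five centres, the ylide carbon taking the beta hydrogen, giving an alkene and a tertiary amine.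

Compare the two sides, bond by bond. H2-C3 forms, H2-C2 breaks and C1-N4 breaks. C2-C1 rises to a double bond. So H2 has to pass from C2 to C3, and N4 has to let go of C1. Take your time over these labels, you will need them all the way along.

Two conventions before we walk the path. Unless something else is named, an energy here is an electronic energy at B3LYP-D3(BJ)/def2-SVP in the gas phase, and a barrier is counted from the minimum at the reactant end of the path. Also, by bond order is meant the Wiberg bond order in the IAO basis, by charge the IAO charge.

Take H2 and C1-N4 as your markers. 2% into the stretch of the path in which the bonds change, the electronic energy at B3LYP-D3(BJ)/def2-SVP in the gas phase stands at 3.1 kcal/mol above the minimum at the reactant end of the path; H2-C3 is 2.43 Å long (bond order 0.03), H2-C2 is 1.11 Å long (0.92), C1-N4 is 1.64 Å long (0.80).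

How high is the barrier that stands between H2 and C3? The calculation gives a 5.5 kcal/mol barrier in electronic energy above the minimum at the reactant end of the path at B3LYP-D3(BJ)/def2-SVP in the gas phase. Beside it stands a 13.8 kcal/mol barrier in electronic energy above the minimum at the reactant end of the path at ωB97M-V/def2-TZVP//B3LYP-D3(BJ)/def2-SVP in the gas phase.

Where does the transition state lie? The transition state comes at 24% of the stretch of the path in which the bonds change. And how far have the bond changes come there? Judged by how far the bond changes have come at the transition state, 18% on average (under 40% early, over 60% late), the transition state is early; the per cent of the stretch says where it lies on the way, which is another measure.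

Do the bonds change together or one after the other? Along the path C1-N4 changes before H2-C3, and along the path C1-N4 changes before H2-C2. Of the two bonds at H2, along the path H2-C2 and H2-C3 change together. Where does each bond reach half of its change? C1-N4 reaches half of its change at 32% of the stretch of the path in which the bonds change. For the two bonds at H2, H2-C3 reaches half of its change at 66% of that stretch, and H2-C2 reaches half of its change at 66% of that stretch.

Turn again to C1-N4 and to H2-C3. 49% into the stretch of the path in which the bonds change, the electronic energy at B3LYP-D3(BJ)/def2-SVP in the gas phase stands at 4.5 kcal/mol above the minimum at the reactant end of the path; H2-C3 is 1.92 Å long (bond order 0.16), H2-C2 is 1.17 Å long (0.78), C1-N4 is 2.14 Å long (0.37).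

At 49% of that stretch the path is not yet at its end: the energy there lies 45.2 kcal/mol above the minimum at the product end of the path. For the step you get a reaction energy in electronic energy between the minima at the two ends of the path at B3LYP-D3(BJ)/def2-SVP in the gas phase that comes to -40.7 kcal/mol.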